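Start with the groups on the drawing: `N#Cc1cccc([C:1]2=[C:7](C(F)(F)F)[CH2:6][N:2]=[N:3][CH2:5]2)c1>>N#Cc1cccc([C:1]([C:7](C(F)(F)F)=[CH2:6])=[CH2:5])c1.[N:2]#[N:3]`. As drawn, from left to right, this step is a retro-Diels-Alder loss of dinitrogen from a 3,6-dihydropyridazine to a diene. The reactant is a six-membered ring of four carbons and two nitrogens. N2 and N3 are joined by a double bond, and each nitrogen holds one methylene carbon: N2 is bonded to C6, and N3 to C5. Each of these methylene carbons carries two hydrogens and no other substituent. C5 is attached to C1 and C6 is attached to C7, and a carbon-carbon double bond joins C1 and C7. C1 bears an aryl group, a benzene ring with a cyano group meta to the point of attachment. C7 bears a trifluoromethyl group. Neither C1 nor C7 holds a hydrogen. The bond C5-N3 therefore lies one atom away from the aryl-bearing carbon, and the bond C6-N2 lies one atom away from the carbon with the trifluoromethyl group. In the step, two bonds break: C6-N2 and C5-N3. The two nitrogens leave as dinitrogen, `[N:2]#[N:3]`, and N3-N2 rises to a triple bond. On the carbon side, C7-C1 drops to a single bond, C6-C7 rises to a double bond, and C1-C5 rises to a double bond. The six-membered ring is gone, and the carbon product is the open-chain diene `[CH2:5]=[C:1]([C:7](=[CH2:6])C(F)(F)F)c1cccc(C#N)c1`, with C5 and C6 as its methylene ends. Every barrier here is an electronic energy at B3LYP-D3(BJ)/def2-SVP; the structures are the gas-phase ones throughout, and a solvent model is laid on them in single-point calculations; barriers are heights above the reactant at its lowest located minimum. This step's barrier is 12.2 kcal/mol in a conductor-like polarizable continuum model of acetonitrile and 13.1 kcal/mol in the SMD (solvation model based on density) continuum model of acetonitrile, and the shift is +0.9 kcal/mol. In the class as counted, 345 steps, the barrier shifts by a median of +0.7 kcal/mol, in eight of ten steps by +0.5 kcal/mol to +0.9 kcal/mol; this step, itself counted, lies at the upper edge of that span. Turning to a further step of this class, its barrier in the conductor-like model of acetonitrile plus 0.7 kcal/mol stands for the one in the SMD model of acetonitrile; the margin on that is 0.2 kcal/mol (so far does the span reach from its median); the margin is on the shift alone, not on how true either model is. On the present step 12.2 kcal/mol plus 0.7 kcal/mol comes out at 12.9 kcal/mol; in the SMD model of acetonitrile the calculation finds 13.1 kcal/mol, a distance of 0.2 kcal/mol, inside the margin; with nothing added the gap would be 0.9 kcal/mol.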